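In `CC(C)[C:9]([C:7](C)=[O:4])=[C:10]=[O:5].C[C:6]#[CH:3]>>CC(C)[c:9]1[c:7](C)[o:4][cH:3][c:6](C)[c:10]1=[O:5]`, two bonds have to be made, O4-C3 and C10-C6, and none is broken outright. The step drawn here, read from left to right, is a [4+2] cycloaddition of an alpha-oxoketene with an alkyne to a 4H-pyran-4-one. On the left stands the oxoketene: C9 carries an isopropyl group, is double-bonded to the ketene carbon C10, which bears O5, and is singly bonded to C7, the carbonyl carbon of an acetyl group, with O4 as its oxygen and a methyl group as its other substituent. Beside it stands propyne, whose triple bond C3-C6 joins C3, a terminal carbon bearing one hydrogen, to C6, which bears a methyl group. The new O4-C3 bond ties the carbonyl oxygen to the hydrogen-bearing alkyne carbon, and the new C10-C6 bond ties the ketene carbon to the methyl-bearing alkyne carbon. On the right stands the pyranone, whose ring holds one oxygen atom and has six members. In its drawn form, O4-C7 drops to a single bond, C9-C10 drops to a single bond, C7-C9 rises to a double bond, and C3-C6 is a double bond in place of a triple one. Each reaction energy is taken between the separate, relaxed molecules of the two sides; only the level of the energy changes: the geometries are those of B3LYP-D3(BJ)/def2-SVP; all energies are electronic energies in the gas phase. This step's reaction energy is -62.3 kcal/mol at B3LYP-D3(BJ)/def2-SVP and -55.7 kcal/mol at ωB97M-V/def2-TZVP; that is a shift of +6.6 kcal/mol. Over 277 counted steps of this class, the shift has its median at +6.0 kcal/mol; +4.5 kcal/mol to +7.2 kcal/mol holds eight of ten; this step, one of those counted, lies inside that span. As to a further step of the class, add 6.0 kcal/mol to the value at B3LYP-D3(BJ)/def2-SVP, and the result estimates its reaction energy at ωB97M-V/def2-TZVP, allowing 1.5 kcal/mol, that span's farthest reach from its median; what the margin covers is the shift's spread among the counted steps, not the error of either level. For this step the rule yields -62.3 kcal/mol plus 6.0 kcal/mol, that is -56.3 kcal/mol, against -55.7 kcal/mol at ωB97M-V/def2-TZVP, a gap of 0.6 kcal/mol, inside the margin.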